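Student: When somebody quotes the barrier for this cycloaddition, which number do they mean?

Tutor: Start with the structures. The dipole `[O-:9][N+:8]#[C:7]Br` is a chain of carbon, nitrogen and oxygen; C7 carries the bromine, N8 a formal positive charge and O9 a formal negative one. The partner `O=C1[CH:3]=[CH:6]C(=O)C(F)=C1` is a six-membered ring with two carbonyl groups and two ring double bonds. One double bond bears the fluorine. The other one, between C6 and C3, bears only hydrogens, and each of these carbons sits next to a carbonyl carbon. In the product `O=C1C(F)=CC(=O)[C@@H:3]2[O:9][N:8]=[C:7](Br)[C@H:6]12` C7-C6 forms and O9-C3 forms, C7-N8 drops to a double bond, and C6-C3 drops to a single bond. The reacting atoms make a ring of five atoms at the transition state.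

What would one say before any energy is at hand? The forecaster reasoned that an alkene between two carbonyl groups should take up electron density from the dipole readily. It thought that the bromine would blunt this match, but that the reverse interaction would contribute. The forecaster judged that the cost would lie mainly in bending the linear dipole and pyramidalising the two alkene carbons, and that the climb should be an easy one among pericyclic steps. For the reaction energy, the forecaster argued that trading pi bonds for two sigma bonds should release energy, and that lost conjugation in the ring would take away only slightly from it.

Now a convention is needed: unless something else is named, an energy here is an electronic energy at ωB97M-V/def2-TZVP on geometries from B3LYP-D3(BJ)/def2-SVP in the gas phase, and a barrier is counted from the separated molecules. With that zero the saddle point stands for a 7.3 kcal/mol barrier in electronic energy above the separated molecules at ωB97M-V/def2-TZVP//B3LYP-D3(BJ)/def2-SVP in the gas phase. On the height of the climb, the blind forecast of 10.0 kcal/mol for the barrier in electronic energy above the separated molecules at ωB97M-V/def2-TZVP//B3LYP-D3(BJ)/def2-SVP in the gas phase lies 2.7 kcal/mol over the calculated value. The two sides of the step are separated by a reaction energy of -47.1 kcal/mol in electronic energy between the separate, relaxed molecules of the two sides at ωB97M-V/def2-TZVP//B3LYP-D3(BJ)/def2-SVP in the gas phase. The blind forecast of -40.0 kcal/mol for the reaction energy in electronic energy between the separate, relaxed molecules of the two sides at ωB97M-V/def2-TZVP//B3LYP-D3(BJ)/def2-SVP in the gas phase lies 7.1 kcal/mol over the calculated value.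

The first thing that can be varied is the starting point. The two partners form a complex on their way, and the same saddle point then means a 13.1 kcal/mol barrier in electronic energy above the complex of the two partners at ωB97M-V/def2-TZVP//B3LYP-D3(BJ)/def2-SVP in the gas phase.

The second thing is the level, on unchanged geometries: with the saddle point and the minima on both sides kept as optimised at B3LYP-D3(BJ)/def2-SVP, the barrier in electronic energy above the separated molecules in the gas phase comes to 2.6 kcal/mol at B3LYP-D3(BJ)/def2-SVP, 0.5 kcal/mol at B3LYP-D3(BJ)/6-31G(d), 6.5 kcal/mol at M06-2X/6-31G(d), 10.2 kcal/mol at ωB97X-D/def2-TZVP and 7.3 kcal/mol at ωB97M-V/def2-TZVP. Against the geometry's own level, in electronic energy in the gas phase, the change from B3LYP-D3(BJ)/def2-SVP to B3LYP-D3(BJ)/6-31G(d)//B3LYP-D3(BJ)/def2-SVP lowers the barrier, counted from the separated molecules, by 2.1 kcal/mol. Next, in electronic energy in the gas phase, the change from B3LYP-D3(BJ)/def2-SVP to M06-2X/6-31G(d)//B3LYP-D3(BJ)/def2-SVP raises the barrier, counted from the separated molecules, by 4.0 kcal/mol. Finally, in electronic energy in the gas phase, the change from B3LYP-D3(BJ)/def2-SVP to ωB97X-D/def2-TZVP//B3LYP-D3(BJ)/def2-SVP raises the barrier, counted from the separated molecules, by 7.7 kcal/mol.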